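Which way round does the alkyne with the trifluoromethyl group add to the acetylated nitrogen compound, and what separates the two ways?

Let us begin with what both ways have in common. They start from the same two molecules, `CC(=O)[N-:9][N+:7](C)=[CH2:4]` and `FC(F)(F)[C:5]#[CH:2]`. In the nitrogen compound, a chain of three atoms carries the reacting ends: N9, with its negative charge and its acetyl group, then N7, with its positive charge and its methyl group, then the methylene end C4, double-bonded to N7. In the alkyne, the triple bond C2-C5 joins C2, which carries a hydrogen, to C5, which carries the trifluoromethyl group. Whichever way the two meet, C4 and N9 each take one alkyne carbon, and a five-membered ring of N9, N7, C4, C2 and C5 closes. C4-N7 drops to a single bond in the same step, and C2-C5 stands as a double bond in the ring.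

The fork lies in which end meets which carbon. On the substituted carbon at nitrogen path, C4-C2 forms and N9-C5 forms, as in `CC(=O)[N-:9][N+:7](C)=[CH2:4].FC(F)(F)[C:5]#[CH:2]>>CC(=O)[N:9]1[N:7](C)[CH2:4][CH:2]=[C:5]1C(F)(F)F`. The trifluoromethyl group then stands on the ring carbon joined to N9. On the substituted carbon at carbon path, C4-C5 forms and N9-C2 forms, and the product is `CC(=O)[N:9]1[CH:2]=[C:5](C(F)(F)F)[CH2:4][N:7]1C`, with that group on the ring carbon joined to the methylene carbon C4.

That leaves three open questions. How far have the new bonds come at each transition state? How high is each barrier? And in what respects do the two transition states differ?

Take the substituted carbon at nitrogen path. Its transition state has lengths of 2.25 Å for C4-C2 and 2.37 Å for N9-C5 at the transition state of the substituted carbon at nitrogen path. How far along is that in terms of bonding? The bond orders are of Wiberg's kind, in the IAO basis, at B3LYP-D3(BJ)/def2-SVP, and on average the two forming bonds stand at 23% of their change in bond order at the transition state of the substituted carbon at nitrogen path.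

Now the rival pairing of atoms. The saddle point of the substituted carbon at carbon path has lengths of 2.37 Å for C4-C5 and 2.25 Å for N9-C2 at the transition state of the substituted carbon at carbon path. In bond order, on average the two forming bonds stand at 21% of their change in bond order.

How high are the two barriers? Energies are given in electronic energy at ωB97M-V/def2-TZVP//B3LYP-D3(BJ)/def2-SVP in the gas phase, unless something else is named, and a barrier is counted from the separated molecules. Going from the substituted carbon at nitrogen path to the substituted carbon at carbon path lowers the barrier in electronic energy above the separated molecules at ωB97M-V/def2-TZVP//B3LYP-D3(BJ)/def2-SVP in the gas phase by 3.1 kcal/mol, from 10.0 kcal/mol to 6.9 kcal/mol. That gives the verdict on the two computed transition states: the substituted carbon at carbon path is favoured over the substituted carbon at nitrogen path, of the paths computed.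

Where do the two transition states part? Start with overall progress: the mean share of their change in bond order that the two forming bonds have made at the transition state of the substituted carbon at nitrogen path, 23%, and that at the transition state of the substituted carbon at carbon path, 21%, are about the same. Next comes the balance within each pair of new bonds. Do the two bonds of a pair advance evenly? The synchronicity at the transition state of the substituted carbon at nitrogen path, 0.83, is smaller than that at the transition state of the substituted carbon at carbon path, 1.00. For the pair on the second path, N9-C2 and C4-C5 are about equally far along at the transition state of the substituted carbon at carbon path. And where do the saddle points stand on the way from the reactants to the products? The transition state is early in both paths.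

What about the two rings themselves? They hold the same atoms and differ only in the place of the trifluoromethyl group. The reaction energy in electronic energy between the separate, relaxed molecules of the two sides at ωB97M-V/def2-TZVP//B3LYP-D3(BJ)/def2-SVP in the gas phase on the substituted carbon at carbon path, -71.5 kcal/mol, is lower than that on the substituted carbon at nitrogen path, -65.3 kcal/mol.

One comparison remains, for anyone who wants to see how the gap between the barriers hangs on the method: the barrier in electronic energy above the separated molecules at B3LYP-D3(BJ)/def2-SVP in the gas phase on the substituted carbon at nitrogen path, 4.0 kcal/mol, is higher than that on the substituted carbon at carbon path, 2.0 kcal/mol.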